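Look at what sits on the reacting atoms in `C[N:2]=[CH2:9].[H]/[N:6]=[CH:1]\[CH3:8]>>C[N:2]([NH:6][CH:1]=[CH2:8])[CH3:9]`. On the left you have two imines. In one, N2 carries a methyl group, and its double bond runs to C9, a bare methylene end. In the other, N6 carries only a hydrogen, and its double bond runs to C1, which bears one hydrogen and the methyl carbon C8. H8 is one of the hydrogens on C8.

What has to change to reach the right-hand side? Two bonds form and one breaks. C8-H8 breaks, C9-H8 forms, and N2-N6 forms between the two nitrogens. C9-N2 drops to a single bond, N6-C1 drops to a single bond, and C1-C8 rises to a double bond. At the saddle point the reacting atoms form a ring of six atoms: C9, H8, C8, C1, N6 and N2.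

That saddle point and the minima on both sides were optimised at B3LYP-D3(BJ)/def2-SVP. Each other level you meet here is a single point on those geometries. What is open, then? How high is the barrier, and how far does its number differ from level to level?

Unless something else is named, an energy here is an electronic energy at B3LYP-D3(BJ)/def2-SVP in the gas phase, and a barrier is counted from the separated molecules.

Let us take the shifts before the barriers. Begin with B3LYP/def2-SVP, which keeps the basis set of the geometry's own level. In the calculation, set against B3LYP-D3(BJ)/def2-SVP, B3LYP/def2-SVP//B3LYP-D3(BJ)/def2-SVP raises the barrier, counted from the separated molecules, by 5.8 kcal/mol, both in electronic energy in the gas phase.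

What about M06-2X/def2-TZVP, with its other basis set? Here, set against B3LYP-D3(BJ)/def2-SVP, M06-2X/def2-TZVP//B3LYP-D3(BJ)/def2-SVP raises the barrier, counted from the separated molecules, by 8.6 kcal/mol, both in electronic energy in the gas phase.

And ωB97M-V/def2-TZVP? Going there, set against B3LYP-D3(BJ)/def2-SVP, ωB97M-V/def2-TZVP//B3LYP-D3(BJ)/def2-SVP raises the barrier, counted from the separated molecules, by 9.6 kcal/mol, both in electronic energy in the gas phase.

Now the barriers themselves, with the levels in that same order. The calculation gives a barrier of 44.0 kcal/mol in electronic energy above the separated molecules at B3LYP-D3(BJ)/def2-SVP in the gas phase. Next stands a barrier of 49.9 kcal/mol in electronic energy above the separated molecules at B3LYP/def2-SVP//B3LYP-D3(BJ)/def2-SVP in the gas phase. After that comes a barrier of 52.7 kcal/mol in electronic energy above the separated molecules at M06-2X/def2-TZVP//B3LYP-D3(BJ)/def2-SVP in the gas phase. The final entry is a barrier of 53.7 kcal/mol in electronic energy above the separated molecules at ωB97M-V/def2-TZVP//B3LYP-D3(BJ)/def2-SVP in the gas phase.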